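`C[C:9]#[N+:8][CH2-:2].C[C:5]#[C:1]Cc1ccccc1`

C9 carries a methyl group and is joined to N8, and N8 is joined to C2, a methylene end. N8 has a formal positive charge and C2 a formal negative one. The alkyne has a methyl group on C5 and a benzyl group on C1. Drawn out, the step is `C[C:9]#[N+:8][CH2-:2].C[C:5]#[C:1]Cc1ccccc1>>C[C:9]1=[N:8][CH2:2][C:5](C)=[C:1]1Cc1ccccc1`. The step drawn here, read from left to right, is a 1,3-dipolar cycloaddition of a nitrile ylide to an alkyne. C9-C1 and C2-C5 form, and C1-C5 and N8-C9 are each drawn triple on the left and double on the right. The product holds a five-membered ring.

The forecaster judged nitrile ylides to be among the most reactive dipoles. The forecaster reasoned that they should pay little to bend toward the saddle point, and that this should keep the barrier down. The unactivated alkyne with alkyl groups on both ends should push the other way, and the methyl group on C9 should slightly dampen the electrophilic character of that carbon. The forecaster concluded that the barrier should lie somewhat above that of the parent nitrile ylide with acetylene.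

The forecaster reasoned that two new carbon-carbon sigma bonds would be bought with one alkyne pi bond and the charge separation of the ylide. The dipole should be a high-energy species with no great stabilisation to lose, and the product should have a normal carbon-nitrogen double bond conjugated with the ring double bond. The forecaster expected a firmly negative reaction energy, trimmed slightly by the alkyl groups on the alkyne.

Energies are given in electronic energy at ωB97M-V/def2-TZVP//B3LYP-D3(BJ)/def2-SVP in the gas phase, unless something else is named, and a barrier is counted from the separated molecules. For this saddle point the calculation arrives at a barrier in electronic energy above the separated molecules at ωB97M-V/def2-TZVP//B3LYP-D3(BJ)/def2-SVP in the gas phase that comes to 8.4 kcal/mol. The blind forecast of 11.0 kcal/mol for the barrier in electronic energy above the separated molecules at ωB97M-V/def2-TZVP//B3LYP-D3(BJ)/def2-SVP in the gas phase came out 2.6 kcal/mol too high.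

A chemist picking a method will want to see the other values too. With the saddle point and the minima on both sides kept as optimised at B3LYP-D3(BJ)/def2-SVP, the barrier in electronic energy above the separated molecules in the gas phase comes to 5.6 kcal/mol at B3LYP-D3(BJ)/def2-SVP, 5.9 kcal/mol at M06-2X/6-31G(d), 4.8 kcal/mol at PBE0-D3(BJ)/def2-SVP, 9.9 kcal/mol at ωB97X-D/def2-TZVP and 8.4 kcal/mol at ωB97M-V/def2-TZVP. Method by method, set against B3LYP-D3(BJ)/def2-SVP, M06-2X/6-31G(d)//B3LYP-D3(BJ)/def2-SVP moves the barrier, counted from the separated molecules, by 0.3 kcal/mol, which counts as about the same, both in electronic energy in the gas phase. In the same comparison, set against B3LYP-D3(BJ)/def2-SVP, PBE0-D3(BJ)/def2-SVP//B3LYP-D3(BJ)/def2-SVP moves the barrier, counted from the separated molecules, by 0.8 kcal/mol, which counts as about the same, both in electronic energy in the gas phase. The third comparison is this one: set against B3LYP-D3(BJ)/def2-SVP, ωB97X-D/def2-TZVP//B3LYP-D3(BJ)/def2-SVP raises the barrier, counted from the separated molecules, by 4.3 kcal/mol, both in electronic energy in the gas phase.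

Solvent comes last, with acetonitrile as the opening case: going from the gas phase to a conductor-like polarizable continuum model of acetonitrile at B3LYP-D3(BJ)/def2-SVP, in electronic energy, raises the barrier, counted from the separated molecules, by 2.7 kcal/mol, while going from the gas phase to the SMD (solvation model based on density) continuum model of acetonitrile at B3LYP-D3(BJ)/def2-SVP, in electronic energy, raises the barrier, counted from the separated molecules, by 3.4 kcal/mol. Toluene gets the same treatment: going from the gas phase to a conductor-like polarizable continuum model of toluene at B3LYP-D3(BJ)/def2-SVP, in electronic energy, raises the barrier, counted from the separated molecules, by 1.5 kcal/mol, while going from the gas phase to the SMD (solvation model based on density) continuum model of toluene at B3LYP-D3(BJ)/def2-SVP, in electronic energy, raises the barrier, counted from the separated molecules, by 2.7 kcal/mol.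

Now to where the step leads. The path ends with a reaction energy of -90.6 kcal/mol in electronic energy between the minima at the two ends of the path at ωB97M-V/def2-TZVP//B3LYP-D3(BJ)/def2-SVP in the gas phase. The geometry's own method gives a reaction energy of -85.4 kcal/mol in electronic energy between the minima at the two ends of the path at B3LYP-D3(BJ)/def2-SVP in the gas phase. The separated molecules give a reaction energy of -96.7 kcal/mol in electronic energy between the separate, relaxed molecules of the two sides at ωB97M-V/def2-TZVP//B3LYP-D3(BJ)/def2-SVP in the gas phase. The blind forecast of -66.0 kcal/mol for the reaction energy in electronic energy between the separate, relaxed molecules of the two sides at ωB97M-V/def2-TZVP//B3LYP-D3(BJ)/def2-SVP in the gas phase came out 30.7 kcal/mol too high.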